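Question: for the ring opening `C[C:9]1=[N:6][CH2:5][CH2:2][NH:3]1>>C/[C:9]([N:6]=[CH2:5])=[NH+:3]/[CH2-:2]`, how does the computed barrier differ among the levels applied to the same optimised structures?

Answer. The reactant `C[C:9]1=[N:6][CH2:5][CH2:2][NH:3]1` is a five-membered ring. C9 carries a methyl group and sits between the two nitrogen atoms: it is drawn with a double bond to N6 and a single bond to N3, and N3 bears a hydrogen. The two remaining ring members are the methylene groups C5, attached to N6, and C2, attached to N3, and these two carbons are joined to each other. In the product `[CH2:5]=[N:6]/[C:9](C)=[NH+:3]\[CH2-:2]` the chain is open. One bond, C2-C5, breaks, and nothing new forms. C5-N6 rises to a double bond, so C5 ends as a terminal methylene on N6; N6-C9 drops to a single bond, and N3-C9 rises to a double bond. C2 stays on N3 and is drawn with a negative formal charge, while N3 is drawn with a positive one; the product as a whole carries no net charge. The hydrogen on N3 and the methyl group on C9 stay where they were.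

Two questions are open. How high is the saddle point for parting C2 from C5? And how does the answer depend on the level named beside it? The saddle point and the minima on both sides were optimised once; every other level is a single point on those structures. As a convention for what comes next, the level is B3LYP-D3(BJ)/def2-SVP in the gas phase and the energies are given in electronic energy, unless something else is named; a barrier is counted from the minimum at the reactant end of the path.

The shifts come before the barriers, beginning with the level that keeps the basis set of the optimisation. In the calculation, going from B3LYP-D3(BJ)/def2-SVP to B3LYP/def2-SVP//B3LYP-D3(BJ)/def2-SVP, in electronic energy in the gas phase, moves the barrier, counted from the minimum at the reactant end of the path, by 0.2 kcal/mol, which counts as about the same. For the remaining level, going from B3LYP-D3(BJ)/def2-SVP to M06-2X/def2-TZVP//B3LYP-D3(BJ)/def2-SVP, in electronic energy in the gas phase, raises the barrier, counted from the minimum at the reactant end of the path, by 7.4 kcal/mol.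

Now the barriers themselves, in the same order. The optimisation's own level yields a barrier in electronic energy above the minimum at the reactant end of the path at B3LYP-D3(BJ)/def2-SVP in the gas phase that comes to 51.7 kcal/mol. Next stands a barrier in electronic energy above the minimum at the reactant end of the path at B3LYP/def2-SVP//B3LYP-D3(BJ)/def2-SVP in the gas phase that comes to 51.9 kcal/mol. The third entry is a barrier in electronic energy above the minimum at the reactant end of the path at M06-2X/def2-TZVP//B3LYP-D3(BJ)/def2-SVP in the gas phase that comes to 59.0 kcal/mol.

What does the opened chain cost relative to the ring? The computed answer starts with a 49.5 kcal/mol reaction energy in electronic energy between the minima at the two ends of the path at B3LYP-D3(BJ)/def2-SVP in the gas phase. Beside it stands a 49.4 kcal/mol reaction energy in electronic energy between the minima at the two ends of the path at B3LYP/def2-SVP//B3LYP-D3(BJ)/def2-SVP in the gas phase. The series closes with a 57.3 kcal/mol reaction energy in electronic energy between the minima at the two ends of the path at M06-2X/def2-TZVP//B3LYP-D3(BJ)/def2-SVP in the gas phase.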